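`Fc1cccc([N:3]=[N+:2]=[N-:7])c1.C[C:6]1=[CH:4]C1`

Two bonds have to be made here, N3-C6 and N7-C4. The partners are the aryl azide `Fc1cccc([N:3]=[N+:2]=[N-:7])c1` and the methylcyclopropene `C[C:6]1=[CH:4]C1`, and the ring-fused product is `C[C@:6]12C[C@H:4]1[N:7]=[N:2][N:3]2c1cccc(F)c1`.

Reading the drawings first. N3 is the azide nitrogen that carries the fluorophenyl ring, N2 is the middle nitrogen with the formal positive charge, and N7 is the end nitrogen with the formal negative charge. In the small ring, C6 bears the methyl group and C4 bears a hydrogen, and the two are drawn with a double bond between them. In the product N3 is attached to C6 and N7 to C4. The bond C6-C4 drops to a single bond, and so does N3-N2. The three-membered carbon ring is still there in the product, now sharing its C6-C4 edge with the new nitrogen ring. At the transition state the reacting atoms N3, N2, N7, C4 and C6 form a ring of five atoms.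

That leaves several things the drawings do not tell. Do the bonds change in a single go or with a stop on the way? Where along the path does the top of the hill lie? How high is it? And where do the two new bonds stand at the beginning and at the end of the stretch in which the bonding changes?

Some housekeeping is needed for the numbers that come next. On conventions, the level is B3LYP-D3(BJ)/def2-SVP in the gas phase and the energies are given in electronic energy, unless something else is named; a barrier is counted from the complex of the two partners. For the bonding measures, bond orders are Wiberg bond orders in the IAO basis and charges are IAO charges.

On the question of a stop on the way, along the path the bonds change in one stage.

Now walk along the path from the reactant end. The things to watch are the two gaps between nitrogen and carbon, one at the methyl-bearing carbon and one at the hydrogen-bearing carbon, along with the energy. In the calculation, at 2% of the stretch of the path in which the bonds change the electronic energy at B3LYP-D3(BJ)/def2-SVP in the gas phase is 9.9 kcal/mol above the complex of the two partners, with N3-C6 at 2.58 Å (bond order 0.05), N7-C4 at 2.55 Å (0.06).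

The next thing to look for is the top of the hill. As for its place, the transition state comes at 30% of the stretch of the path in which the bonds change. Judged by how far the bond changes have come, the transition state is early. For its height the path itself shows a barrier of 15.5 kcal/mol in electronic energy above the complex of the two partners at B3LYP-D3(BJ)/def2-SVP in the gas phase. A second treatment of the energy on the same geometries yields a barrier of 20.0 kcal/mol in electronic energy above the complex of the two partners at ωB97M-V/def2-TZVP//B3LYP-D3(BJ)/def2-SVP in the gas phase.

Beyond the top, each new bond has a midpoint of its own that can be located. For the bond at the methyl-bearing carbon, N3-C6 is half changed at 57% of the stretch of the path in which the bonds change. For the bond at the other carbon, N7-C4 is half changed at 46% of that stretch.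

What remains is the product end. There the same two distances and their bond orders are worth a look once again, as is the energy relative to where the partners started. By the computed path, at 100% of the stretch of the path in which the bonds change the electronic energy at B3LYP-D3(BJ)/def2-SVP in the gas phase is 32.9 kcal/mol below the complex of the two partners, with N3-C6 at 1.60 Å (bond order 0.90), N7-C4 at 1.46 Å (1.03).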